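On seeing `[H]/[N:4]=[C:8](/C)[C@H:7](N)[O:3]O` and `C[C@@:8]1([O:3]O)[NH:4][C@@H:7]1N`, the forecaster pictured a shift of the hydroperoxy group from one carbon to its neighbour. As drawn, O3 starts on C7, the carbon that also bears the amino group, and ends on C8, the carbon that bears the methyl group. In the same step the bond C7-N4 forms, so a ring of three atoms closes in the product, and C8-N4 drops to a single bond. C7-O3 breaks and C8-O3 forms.

The forecaster reasoned that O3 would pass through a bridged arrangement over the two carbons. It thought that the amino nitrogen could take up the cationic character arising at C7 as O3 departs, so that the bond to the peroxide oxygen should loosen readily. The oxygen was expected to transfer roughly symmetrically, with the breaking bond already stretched and the forming bond expected to be only slightly shorter than it. The forecaster argued that the product side is the costlier one, since a carbon-nitrogen double bond would be traded for a small ring. It reasoned that a neutral migration with ring closure should demand considerable distortion before new bonding pays back, and a high barrier was therefore expected. The forecaster judged that the ring closure at N4 would trail the oxygen transfer, and that this should push the transition state toward the product.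

The geometry of the saddle point comes next. There the reacting atoms form a ring of four atoms. For the departing oxygen, the optimised structures show C7-O3 measuring 1.44 Å at the reactant end of the path and C7-O3 measuring 2.36 Å at the transition state. On this breaking bond, the forecast of 2.05 Å for C7-O3 is 0.31 Å shorter than the calculated value. The bond on the receiving carbon is found with C8-O3 measuring 1.73 Å, against C8-O3 measuring 1.43 Å at the product end of the path. The blind forecast of 1.95 Å for C8-O3 at the transition state is 0.22 Å longer than the calculated value. The ring-closing contact shows C7-N4 measuring 2.38 Å and C7-N4 measuring 1.51 Å at the product end of the path.

Distances alone leave open how far each bond has come, and for that question the bond orders are consulted; the bond orders are of Wiberg's kind, in the IAO basis and the charges are IAO charges, at B3LYP-D3(BJ)/def2-SVP. In these terms C7-O3 has made 93% of its change in bond order at the transition state, while C8-O3 has made 54% of its change in bond order. For the closure at nitrogen, C7-N4 has made 12% of its change in bond order. The calculation also finds that on average the three forming and breaking bonds stand at 53% of their change in bond order. As to where the saddle point lies between the two ends, the blind forecast that the transition state would be late does not hold: the saddle point is central.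

What remains is the height of the climb. For the energies, the level is ωB97M-V/def2-TZVP//B3LYP-D3(BJ)/def2-SVP in the gas phase and the energies are given in electronic energy, unless something else is named; a barrier is counted from the minimum at the reactant end of the path. The two minima are connected by a reaction energy in electronic energy between the minima at the two ends of the path at ωB97M-V/def2-TZVP//B3LYP-D3(BJ)/def2-SVP in the gas phase that comes to 20.3 kcal/mol. The step itself has a barrier of 52.7 kcal/mol in electronic energy above the minimum at the reactant end of the path at ωB97M-V/def2-TZVP//B3LYP-D3(BJ)/def2-SVP in the gas phase. In the matter of this height, the blind forecast of 40.0 kcal/mol for the barrier in electronic energy above the minimum at the reactant end of the path at ωB97M-V/def2-TZVP//B3LYP-D3(BJ)/def2-SVP in the gas phase lies 12.7 kcal/mol under the calculated value.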